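One bond has to be made and three have to be broken in `C[C@H:1](c1ccoc1)[c:8]1[n:4][o:3][c:5](=O)[o:9]1>>C[C@H:1](c1ccoc1)[N:4]=[C:8]=[O:9].O=[C:5]=[O:3]`: C1-N4 forms, C1-C8 breaks, N4-O3 breaks and C5-O9 breaks.

The step drawn here, read from left to right, is a loss of carbon dioxide from a dioxazolone to an isocyanate (the Lossen type).

What is the starting molecule? It is `C[C@H:1](c1ccoc1)[c:8]1[n:4][o:3][c:5](=O)[o:9]1`, built on a five-membered ring of C8, N4, O3, C5 and O9. C5 stands between the ring oxygens O3 and O9 and carries a third oxygen outside the ring as a carbonyl group. O3 is bonded to N4, and O9 is bonded to C8.

What sits at the reacting atoms? C8 is the one ring atom with a substituent, and that substituent is attached through C1. C1 is a stereocentre with four different groups: a hydrogen, a methyl group, a furan ring and C8. The furan ring is joined to C1 through a carbon that has no bond to the furan oxygen. N4, O3, O9 and C5 carry nothing beyond their ring bonds and the carbonyl oxygen on C5.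

Which bonds are lost? Three of them: C1-C8 breaks, N4-O3 breaks and C5-O9 breaks. The ring is opened in two places, and the side chain is detached from C8.

Which bond is new? One: C1-N4 forms. C1 keeps its hydrogen, methyl group and furan ring, and N4 is drawn in the position that C8 held at the stereocentre.

What do the two products contain? C8-O9 rises to a double bond in `C[C@@H:1]([N:4]=[C:8]=[O:9])c1ccoc1`, where C8 is bonded to N4 and O9 alone. O3-C5 rises to a double bond in `O=[C:5]=[O:3]`, where C5 is bonded to O3 and the former carbonyl oxygen.

Counted from the reactant at its lowest located minimum; in this class one molecule passes through the saddle point; all at B3LYP-D3(BJ)/def2-SVP in the gas phase, the geometries and harmonic frequencies too.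

Added here is the change in zero-point energy, the energy that a molecule's vibrations keep even at absolute zero.

In electronic energy 36.2 kcal/mol, with zero-point energy 33.1 kcal/mol: this reaction's correction comes to -3.1 kcal/mol.

233 reactions counted for the class: a median correction of -3.2 kcal/mol, four in five between -3.3 kcal/mol and -3.0 kcal/mol.

What to try on a further reaction of the class: take off 3.2 kcal/mol, allow a margin of 0.2 kcal/mol; at least four cases in five stayed inside that.

Here: 36.2 kcal/mol less 3.2 kcal/mol leaves 33.0 kcal/mol, against 33.1 kcal/mol computed: 0.1 kcal/mol apart, inside the margin.

How often such an estimate holds was counted on some computed cases of the class; for further cases it may hold less often.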